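The first reaction is drawn as `[H]/[N:11]=[CH:5]/[CH2:14][CH:12]=C.C[OH:6]>>C=[CH:12][CH:5]([NH2:11])[CH2:14][O:6]C`, and the second reaction as `[H]/[N:4]=[C:13](\C)N.C[O:1][CH2:7]C>>C[O:1][C@:13](C)(N)[NH:4][CH2:7]C`. Neither scheme carries a reagent or a catalyst over the arrow. Each line holds the starting materials and what they become, so all I have to work with is which atoms end up joined to which.

Take the first reaction. What goes in is a small imine and methanol. In the imine, N11 carries a hydrogen and is double-bonded to C5. C5 carries a hydrogen of its own and is joined to the methylene carbon C14. C14 in turn is joined to C12, the inner carbon of a terminal vinyl group. Methanol brings its hydroxyl group: O6 bears the methyl group and H6. Hydrogens sit on N11, C5 and C14, on both alkene carbons, on the methyl group and on O6.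

Now the changes, read atom by atom. C14-C12 breaks, so the methylene carbon lets go of the vinyl group. C5-C12 forms, and the vinyl group is now attached to the old imine carbon. O6-H6 breaks and C14-O6 forms, which puts the methoxy group on the methylene carbon. N11-H6 forms, so H6 has crossed from oxygen to nitrogen. C5-N11 drops to a single bond. That makes three bonds that form and two that break, and at the transition state the reacting atoms form a ring of six atoms. At the end there is a primary amine on C5, and the same carbon holds the vinyl group. C14 keeps its two hydrogens and is now part of a methyl ether. The imine and the hydroxyl group are gone, while the alkene is still there.

Each barrier is counted from the separated molecules; all stand at ωB97M-V/def2-TZVP on geometries from B3LYP-D3(BJ)/def2-SVP in the gas phase. Temperature 298.15 K; zero-point and thermal terms from a frequency calculation at B3LYP-D3(BJ)/def2-SVP. From electronic energy to free energy, the first reaction's barrier in kcal/mol reads 75.1 (electronic energy), 73.1 (zero-point energy added), 72.5 (enthalpy), 84.5 (free energy, harmonic, 1 atm), 82.8 (free energy, low modes after Grimme, 1 M).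

The second reaction starts from an amidine and ethyl methyl ether. The central carbon of the amidine, C13, bears a methyl group and an amino group and is double-bonded to N4, which carries a hydrogen. In the ether, O1 sits between a methyl group and C7, the methylene carbon of the ethyl group. Hydrogens sit on N4, on the amino group, on the methyl group at C13 and on the methyl and ethyl groups of the ether.

The changes here are fewer. C7-O1 breaks, so the ethyl group leaves oxygen. C7-N4 forms, and the ethyl group is now on nitrogen. O1-C13 forms, which puts the methoxy group on the amidine carbon. C13-N4 drops to a single bond. Two bonds form and one breaks, and the reacting atoms at the transition state form a ring of four atoms. Every hydrogen stays on the atom that held it at the start. The end of the line is a saturated carbon, C13, with four different groups on it: methoxy, methyl, amino and ethylamino. The drawing fixes its handedness.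

The second reaction's barrier in kcal/mol: electronic energy 79.7; with zero-point energy 78.7; enthalpy 78.4; free energy (harmonic, 1 atm) 91.0; free energy (low modes after Grimme, 1 M) 89.3. From 1 atm to 1 M both free-energy barriers fall by 1.9 kcal/mol at 298.15 K (RT ln 24.46): in each reaction two molecules become one saddle point. Apart from the standard state, the last step moves the first reaction's barrier by about +0.1 and the second's by about +0.1 kcal/mol: the low modes' treatment after Grimme.

Put the two drawings next to each other. In each, a carbon-nitrogen double bond ends as a single bond, and the nitrogen receives the group that the oxygen gives up: a hydrogen in the first reaction, an ethyl group in the second reaction. The oxygen takes a new carbon neighbour in each. The drawings part ways in plenty of other places. The first reaction cuts a carbon-carbon bond and carries an alkene through, while the second reaction cuts a carbon-oxygen bond.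

Looking at the changing bonds in both drawings, one or more of the bonds that form or break in the first reaction end at a hydrogen atom, in the second reaction none does; both start from two molecules and end as one; the two are paired because their electronic barriers lie within 5.0 kcal/mol, their heavy atoms within three, they share no molecule and are not of one class. The second reaction's barrier is the higher in both: by 4.6 kcal/mol in electronic energy and by 6.5 kcal/mol in free energy (low modes after Grimme, 1 M), a gap wider by 1.9 kcal/mol. Zero-point energy gives -1.0, the step to enthalpy -0.3, the step to free energy -0.6 and the last step 0.0 kcal/mol to the first reaction's barrier less the second's; a plus raises the first reaction's barrier against the second's. The largest of the four parts is that of zero-point energy; among pairs of this kind (a hydrogen at the changing bonds in one reaction alone; both from two molecules to one) chosen as this one is, computed alike, in which one step leads at all, it is that step in 57 of every 100. Adding zero-point energy moves the first reaction's barrier by -2.0 and the second reaction's by -1.0 kcal/mol: the first reaction's step is the lower.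

O6-H6 sits in the hydroxyl group of methanol, on the left of the drawing of its reaction.

The drawings show eleven bonds to hydrogen at the start of the first reaction and fourteen at the start of the second. The first reaction has eleven modes above 2,500 cm-1 in the two separate molecules and ten at the saddle point; the second has fourteen and fourteen; in both the first count equals the number of bonds to hydrogen atoms; in the first reaction one bond to hydrogen breaks, O6-H6, and one such mode is missing at the saddle point; in the second reaction none breaks and none is missing. The first reaction's zero-point step has -5.3 from the modes above 2,500 cm-1 and +3.3 kcal/mol from all other modes together, the second's -0.1 and -0.9 kcal/mol: the part of the modes above 2,500 cm-1 is the lower in the first reaction. The zero-point step is the lower where a hydrogen is among the atoms whose bonds form or break, as in 67 of 100 pairs of this kind; here every pair of the kind is counted, whichever step leads, and only the two zero-point steps are compared. The modes above 2,500 cm-1 are the stretches of the bonds to hydrogen; in the first reaction the hydrogen whose bond breaks has no such stretch at the saddle point, and that stretch's zero-point energy comes off the barrier; all other modes together close again 4.2 kcal/mol of the gap of 5.2 kcal/mol that the modes above 2,500 cm-1 put between the two zero-point steps.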